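What could the forecaster see? Only the drawn structures, the list of bonds that change, and the question put. It had no energy, no length and no bond order from any calculation.

What do the structures show? The reactant `O[C:4]1=[CH:1][CH:3](O)[O:2]1` is a four-membered ring made of O2, C3, C1 and C4. A hydroxyl group stands on C3 and another on C4. In the reactant C4 and C1 share a double bond. The product `O[C:4](=[O:2])/[CH:1]=[CH:3]/O` is an open chain. Between the two drawings C3-O2 breaks, C4-O2 rises to a double bond, C4-C1 drops to a single bond, and C3-C1 rises to a double bond. C4, with its hydroxyl group and its double bond to O2, is the carbon of a carboxylic acid group in the product.

How high did the forecaster think the barrier would be? The forecaster reasoned that opening the small ring and help from the hydroxyl oxygen on C3 should make the step easier than in an unsubstituted ring. It reasoned that a carbon-oxygen single bond must all the same be broken in a constrained twisting motion. The forecaster concluded that the barrier would not be small.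

What did it think of the saddle point? The forecaster judged that the product would be much more stable than the ring. From that it expected a transition state resembling the reactant, with the breaking bond only moderately stretched. The transition state was expected to be early.

The saddle point and the energies are the RGD1 data set's: electronic energies at B3LYP-D3/TZVP in the gas phase, each side as the set optimised it. The set assigned the saddle point to this reaction with a trained classifier and reports no path followed from it at a DFT level. Bond orders (Wiberg, IAO basis) and IAO charges are ours, at B3LYP-D3(BJ)/def2-SVP on the set's geometries. The set lists the step the other way round, so the barrier at the set's level is counted from the set's energies of the saddle point and of the side told here as the reactant.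

How long is the breaking bond at the saddle point? The optimised structure has a C3-O2 distance of 1.93 Å at the transition state. On this length, the forecast of 1.95 Å for C3-O2 is 0.02 Å longer than the calculated value and counts as a hit.

How do the four changing bonds stand there? The bond orders show C3-O2 with a bond order of 0.46 and C4-O2 with a bond order of 1.27. On the carbon side of the ring there are C4-C1 with a bond order of 1.44 and C3-C1 with a bond order of 1.11. As a share of the whole change, C3-O2 has made 48% of its change in bond order. As to where the saddle point lies between the two sides: the blind forecast that the transition state would be early does not hold: the transition state is central.

What are the energies of the two sides? The ring opening comes with a -46.3 kcal/mol reaction energy. For the way back the calculation has a reverse barrier above the product that comes to 46.8 kcal/mol.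

How high is the climb from the ring? The data set's energies give a barrier above the reactant that comes to 0.5 kcal/mol. The blind forecast of 23.0 kcal/mol for the barrier lies 22.5 kcal/mol over the calculated value.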